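`COC(=O)c1ccc(-c2cc[c:1]([N+:9]#[C-:7])cc2)cc1`

The two bonds to deal with are C1-C7, which forms, and C1-N9, which breaks, as this drawing has them: `COC(=O)c1ccc(-c2cc[c:1]([N+:9]#[C-:7])cc2)cc1>>COC(=O)c1ccc(-c2cc[c:1]([C:7]#[N:9])cc2)cc1`. As drawn, from left to right, this step is a rearrangement of an isocyanide to a nitrile. The starting material is a methyl ester built on two benzene rings, each of six carbons, joined to each other by a single bond. One ring carries the ester group, the other carries the isocyano group, and each group stands across its ring from that single bond. The ring carbon C1 holds the isocyano group through N9. That nitrogen has two neighbours, C1 on one side and C7 on the other, and a triple bond joins it to C7. C7 is the outer end of the group, with N9 as its one neighbour. As drawn, N9 carries a formal plus charge and C7 a formal minus charge. C1 itself has two ring carbons as its other neighbours. Count the atoms on each side of the arrow and the tally is the same: this molecule takes up nothing and gives off nothing. What changes is the atom that C1 holds. In the product C1 bears C7 in place of N9: this is a cyano group, with C7 now the inner atom, tied to the ring, and N9 the outer end. A triple bond joins those two atoms on both sides of the arrow, and the formal charges are gone, leaving a neutral group at C1. Both rings and the ester group are drawn the same in the two structures. B3LYP-D3(BJ)/def2-SVP, gas phase, for energies, geometries and harmonic frequencies alike; in this class one molecule passes through the saddle point, and both barriers count from the reactant at its lowest located minimum. The energy that vibrations keep at absolute zero, the zero-point energy, differs between starting point and saddle point: that difference is added. 42.0 kcal/mol in electronic energy, 40.4 kcal/mol with zero-point energy: a correction of -1.6 kcal/mol. 192 reactions of the class are counted: their median correction is -1.6 kcal/mol, and four of five run from -1.8 kcal/mol to -1.6 kcal/mol. For a further reaction of the class: its electronic barrier less 1.6 kcal/mol, margin 0.2 kcal/mol: enough in at least four of five counted reactions. For this reaction the median correction gives 40.4 kcal/mol, the computed barrier 40.4 kcal/mol: a gap of 0.0 kcal/mol, inside the margin.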